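`C[B:6](C)[C@H:9]1[CH:2]=[CH:3][CH:5]=[C:8]1c1ccoc1>>C[B:6](C)[C@@H:2]1[CH:9]=[C:8](c2ccoc2)[CH:5]=[CH:3]1`

`C[B:6](C)[C@H:9]1[CH:2]=[CH:3][CH:5]=[C:8]1C1CC1>>C[B:6](C)[C@@H:2]1[CH:9]=[C:8](C2CC2)[CH:5]=[CH:3]1`

As drawn, from left to right, either reaction is a [1,5]-sigmatropic shift of a boryl group around a cyclopentadiene ring.

The one change between the two structures sits on C8: the 3-furyl member carries a 3-furyl group there, and the cyclopropyl member carries a cyclopropyl group. Everything else in the drawings is the same. Each reactant is a cyclopentadiene, a five-membered carbon ring with two double bonds, and it bears a dimethylboryl group on its saturated ring carbon. By the labels, the ring runs C9, C2, C3, C5, C8 and back to C9; its double bonds are C2-C3 and C5-C8, and the boron atom B6 stands on C9, which also holds one hydrogen. In both reactions B6-C2 forms and B6-C9 breaks, so boron ends on the neighbouring ring carbon C2. C2-C3 drops to a single bond, and so does C5-C8, while C9-C8 rises to a double bond, as does C3-C5. C8, the carbon with the varied group, is a ring neighbour of C9, whose bond to boron breaks, and it has no bond to C2. Each product is again a boryl cyclopentadiene: C2 is its saturated ring carbon, holding boron and one hydrogen, and the 3-furyl or cyclopropyl group stands on C8, in the double bond C9-C8.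

Every barrier below is an electronic energy in the gas phase; a barrier means, for both members, the height above the reactant at its lowest located minimum; the energies at both levels rest on the geometries optimised at B3LYP-D3(BJ)/def2-SVP; a gap is called only where it is larger than 1.0 kcal/mol.

At B3LYP-D3(BJ)/def2-SVP one finds a barrier of 4.7 kcal/mol for the 3-furyl member and of 3.6 kcal/mol for the cyclopropyl member: the two lie 1.1 kcal/mol apart, and the cyclopropyl member has the lower barrier.

The 3-furyl member's barrier stands at 4.1 kcal/mol and the cyclopropyl member's at 3.0 kcal/mol at ωB97M-V/def2-TZVP: the two lie 1.1 kcal/mol apart, and the cyclopropyl member has the lower barrier.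

Going from B3LYP-D3(BJ)/def2-SVP to ωB97M-V/def2-TZVP, the barrier of the 3-furyl member moves by -0.6 kcal/mol, that of the cyclopropyl member by -0.6 kcal/mol; the gap, the cyclopropyl member's barrier less the 3-furyl member's, stays at -1.1 kcal/mol: no move, to the tenth.

For the 71 pairs counted in this class, which 53 reactions make up, the same change of level moves a barrier by 0.6 kcal/mol in the median and a pair's gap by 0.6 kcal/mol, sizes without sign; eight of ten gaps move by 0.9 kcal/mol or less; 45 of the pairs have a gap that is called at B3LYP-D3(BJ)/def2-SVP: at ωB97M-V/def2-TZVP the order is kept in 31 of these, turned round in none and too close to call in 14; this pair is among those counted.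

Should a further pair of this class come up, the gap at ωB97M-V/def2-TZVP is estimated as the gap at B3LYP-D3(BJ)/def2-SVP, plus or minus 0.9 kcal/mol in eight cases of ten; a barrier by itself moves by 0.6 kcal/mol in the median, no further than a gap (0.6 kcal/mol); none of these numbers says how accurate either level is.

The gap of this pair moves by 0.0 kcal/mol, which lies within the 0.9 kcal/mol of eight in ten; and the order stands: the lower barrier is the cyclopropyl member's at B3LYP-D3(BJ)/def2-SVP and at ωB97M-V/def2-TZVP.

How often such an estimate holds was counted on some computed cases of the class; for further cases it may hold less often.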